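The reaction as drawn is `CC(C)Oc1cc[c:3]([N:1]=[N+:6]=[N-:4])[n:5]c1>>CC(C)Oc1cc[c:3]2[n:1][n:6][n:4][n:5]2c1`. As drawn, from left to right, this step is an azide-tetrazole ring closure. One bond has to be made, N5-N4, and the drawing breaks none. The reactant is a pyridine whose ring nitrogen, N5, has C3 as one ring neighbour. C3 carries the azide chain through N1, and that chain runs N1, N6, N4, with a formal positive charge on N6 and a formal negative charge on the terminal N4. The isopropoxy group is bonded through its oxygen to the ring carbon para to C3. In the reactant, N5 is bonded to two ring atoms and N4 to N6 alone. The new N5-N4 bond joins the end of the chain to the ring nitrogen and closes a five-membered ring of C3, N1, N6, N4 and N5. That ring shares C3 and N5 with the six-membered pyridine ring, and the product is a fused tetrazole with no formal charges as drawn. In a Kekulé drawing of the product, C3-N1 rises to a double bond and N1-N6 drops to a single bond. All barriers rest on electronic energies from B3LYP-D3(BJ)/def2-SVP; every barrier is taken from the reactant at its lowest located minimum; no structure was relaxed in a solvent model: each such model acts on the gas-phase geometries as they are. This step's barrier is 20.8 kcal/mol in the gas phase and 20.0 kcal/mol in a conductor-like polarizable continuum model of toluene: the change of medium shifts the barrier by -0.8 kcal/mol. In the class as counted, 414 steps, the median shift of the barrier is -0.6 kcal/mol; eight of ten lie between -0.9 kcal/mol and -0.2 kcal/mol; this step belongs to those counted and lies within that span. For a further step that belongs to this class, the barrier in the conductor-like model of toluene is estimated as the one in the gas phase less 0.6 kcal/mol; the margin that goes with the estimate is 0.4 kcal/mol, the farthest that the span runs from its median; such a margin leaves the continuum model's own error aside; at 0.4 kcal/mol the margin is over half of the median's 0.6 kcal/mol: the rule says which way the barrier shifts rather than how far. With this step's own numbers the rule reads 20.8 kcal/mol less 0.6 kcal/mol, or 20.2 kcal/mol; the barrier computed in the conductor-like model of toluene is 20.0 kcal/mol; the gap, 0.2 kcal/mol, lies inside the margin; had nothing been taken off, 0.8 kcal/mol would lie between the two.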